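Could you walk me through two computed reactions that share no molecule, beginning from what the drawings themselves show?

Gladly, and we begin with the structures: the first reaction is `C[CH:2](OC[C:7](O)=[O:8])[OH:11]>>C[C:2](OC[CH:7](O)[OH:8])=[O:11]`, and the second reaction is `[H]/N=[C:9](\C)[N+:1]([O-:4])=[C:10](C)C>>[H]/N=[C:9](\C)[C:10](C)(C)[N:1]=[O:4]`. Keep both drawings in view and read every labelled atom off them. A drawing tells you which atoms are joined at the start, which are joined at the end, and what must happen in between.

Start with the first reaction. What goes in is `C[CH:2]([OH:11])OC[C:7](=[O:8])O`, one open chain with a different functional group at each end. At one end a methyl group sits on C2, and C2 also bears H2, the hydroxyl oxygen O11 with its hydrogen H11, and an ether oxygen. A carbon with a hydroxyl group and an ether oxygen on the same atom is a hemiacetal carbon. The ether oxygen runs on to a methylene group, and the methylene group is joined to C7. C7 is the carbon of a carboxylic acid: it carries a hydroxyl group and a double bond to O8. Read from end to end, the molecule is a hemiacetal and a carboxylic acid with an ether oxygen and a methylene group between them.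

Now the bonds. Two bonds break, C2-H2 and O11-H11, and two bonds form, C7-H2 and O8-H11. C2-O11 rises to a double bond, and C7-O8 drops to a single bond. H2 travels from C2 to C7, and H11 travels from O11 to O8. At the transition state the reacting atoms form a ring of six atoms, running C2, H2, C7, O8, H11, O11 and back to C2. What comes out is `C[C:2](=[O:11])OC[CH:7](O)[OH:8]`. C2 now bears the methyl group, the ether oxygen and a double bond to O11, which makes it the carbonyl carbon of an ester. C7 now carries the former H2, its old hydroxyl group and a new hydroxyl group made of O8 and the former H11, so two hydroxyl groups share one carbon. The heavy atoms keep their neighbours throughout; H2 and H11 are the atoms that change partners.

All barriers here stand at ωB97M-V/def2-TZVP on geometries from B3LYP-D3(BJ)/def2-SVP in the gas phase; each barrier is counted from the minimum at the reactant end of the path. A frequency calculation at B3LYP-D3(BJ)/def2-SVP gives the zero-point and thermal terms; the temperature is 298.15 K. Here, then, is the hemiacetal end of the chain handing two hydrogens across to the acid end. From electronic energy to free energy, the first reaction's barrier in kcal/mol reads 50.6 (electronic energy), 45.3 (zero-point energy added), 44.8 (enthalpy), 46.2 (free energy, harmonic, 1 atm), 45.9 (free energy, low modes after Grimme, 1 M).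

Turn now to the second reaction. What goes in is `[H]/N=[C:9](\C)[N+:1]([O-:4])=[C:10](C)C`, and its centre is N1, which carries a formal positive charge. N1 has three neighbours: O4, which carries a formal negative charge; C10, joined by a double bond; and C9, joined by a single bond. That arrangement is a nitrone, and the molecule as drawn is neutral overall. C10 carries two methyl groups. C9 carries one methyl group and a double bond to a nitrogen with a hydrogen on it, which is an imine group.

One bond breaks, C9-N1, and one bond forms, C10-C9. N1-O4 rises to a double bond, and C10-N1 drops to a single bond. C9, with its methyl group and its imine group, moves from N1 to the neighbouring C10. At the transition state three of the four named atoms form a ring, and a bond that changes lies outside it. What comes out is `[H]/N=[C:9](\C)[C:10](C)(C)[N:1]=[O:4]`. C10 now has four neighbours, its two methyl groups, C9 and N1, all joined by single bonds. N1 has two neighbours left, C10 and O4, and the double bond between N1 and O4 makes a nitroso group. The product is drawn with neutral atoms throughout. Here a carbon group walks one atom along, from nitrogen to carbon, and the nitrone has become a nitroso compound. The second reaction's barrier in kcal/mol: electronic energy 49.2; with zero-point energy 47.1; enthalpy 46.9; free energy (harmonic, 1 atm) 48.0; free energy (low modes after Grimme, 1 M) 47.6.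

Each arrow in the two drawings has a single molecule at its tail and a single molecule at its head. Moving the standard state from 1 atm to 1 M leaves both free-energy barriers as they are: in each reaction one species goes in and one saddle point comes out. Apart from the standard state, the last step moves the first reaction's barrier by about -0.3 and the second's by about -0.5 kcal/mol: the low modes' treatment after Grimme.

Now lay the two drawings next to each other. Each reaction keeps all the atoms it started with, each has oxygen among its reacting atoms, and each gains one double bond and gives up another among its heavy atoms. They part in what travels. The first reaction moves two hydrogens and leaves every heavy atom beside its old neighbours, while the second moves a carbon group and leaves every hydrogen on its old atom. The first reaction breaks two bonds and forms two; the second breaks one and forms one. The first is drawn with neutral atoms from start to end, and the second starts with a positive nitrogen and a negative oxygen and ends neutral. The functional groups differ as well: hemiacetal and acid become ester and a carbon with two hydroxyl groups in the first, and nitrone becomes nitroso in the second. The imine group of the second reaction comes through with its double bond intact, and the methyl groups of both reactions come through with all their hydrogens in place.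

In the first reaction a hydrogen is among the atoms whose bonds form or break, in the second reaction none is; both start from one molecule and end as one; the two are paired because their electronic barriers lie within 5.0 kcal/mol, their heavy atoms within three, they share no molecule and are not of one class. In electronic energy the first reaction's barrier is the higher by 1.4 kcal/mol; in free energy (low modes after Grimme, 1 M) the second reaction's is, by 1.7 kcal/mol: the order has turned round. Step by step, the first reaction's barrier less the second's changes by -3.2 with zero-point energy, by -0.3 on the way to enthalpy, by +0.3 on the way to free energy and by +0.1 kcal/mol in the last step: together -3.1 kcal/mol, from +1.4 kcal/mol in electronic energy to -1.7 kcal/mol in free energy (low modes after Grimme, 1 M); a plus raises the first reaction's barrier against the second's. Of the four steps zero-point energy moves the gap most; among pairs of this kind (a hydrogen at the changing bonds in one reaction alone; both from one molecule to one) drawn as this one is, computed alike, in which one step leads at all, it is that step in 74 of every 100. Adding zero-point energy moves the first reaction's barrier by -5.3 and the second reaction's by -2.1 kcal/mol: the first reaction's step is the lower by 3.2 kcal/mol. C2-H2 sits on the hemiacetal carbon, the atom that also carries the methyl group and O11. The first reaction has eight modes above 2,500 cm-1 in the reactant and six at the saddle point; the second has ten and ten; in both the first count equals the number of bonds to hydrogen atoms; in the first reaction two bonds to hydrogen break, C2-H2 and O11-H11, and two such modes are missing at the saddle point; in the second reaction none breaks and none is missing. Both drawings carry methyl hydrogens that stay where they are, and over each whole molecule, stretches and everything else, the modes above 2,500 cm-1 move the first reaction's barrier by -9.3 and the second's by +0.1 kcal/mol: the first reaction's part is the lower by 9.4 kcal/mol; all other modes together move the first's by +4.0 and the second's by -2.2 kcal/mol. For our pair of one molecule in and one molecule out, the zero-point step is the lower where a hydrogen is among the atoms whose bonds form or break, as in 79 of 100 pairs of this kind; here every pair of the kind is counted, whichever step leads, and only the two zero-point steps are compared. The modes above 2,500 cm-1 are the stretches of the bonds to hydrogen; in the first reaction the two bonds to hydrogen that break have no such stretch at the saddle point, and these stretches' zero-point energy comes off the barrier; of the 9.4 kcal/mol that the modes above 2,500 cm-1 put between the two zero-point steps, all other modes together take back 6.2 kcal/mol.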